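Read the groups off the drawing first: `[H]/N=[C:1](\[C:4]#C)[NH:5][C:3](C)=O>>C#[C:4][C:3](C)=O.N=[C:1]=[NH:5]`.

The steps classed with this one are steps that start from one molecule, taken from two public data sets and computed anew; they share one pattern of bonds with it: a carbon-carbon bond forms, a carbon-carbon bond breaks, a carbon-nitrogen bond breaks and a carbon-nitrogen single bond becomes a double bond. Of a structure only the changing bonds, and which of them have an atom in common, decide on membership; 10 non-hydrogen atoms is the largest member's size.

The one starting molecule is an open-chain amidine with an acetyl group on nitrogen. C1 is the amidine carbon: it carries a doubly bonded imine nitrogen with its hydrogen, the ethynyl group through C4, and N5 by a single bond. N5 bears one hydrogen and links C1 to C3. C3 is the carbonyl carbon of the acetyl group, with its oxygen and a methyl group on it. C4 is the inner carbon of the alkyne, joined to C1 and triply bonded to the terminal carbon. In the step, C3-C4 forms as a new bond, while C1-C4 breaks and N5-C3 breaks. N5-C1 rises to a double bond. At the saddle point the reacting atoms form a ring of four atoms: C1, C4, C3 and N5. One molecule gives two. C3 now bears the ethynyl group through C4 in place of N5, in methyl ethynyl ketone. C1 now bears two doubly bonded nitrogens, N5 and the imine nitrogen, each with one hydrogen, in the parent carbodiimide.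

Both barriers are electronic energies in the gas phase, counted from the minimum at the reactant end of the path, on geometries from B3LYP-D3(BJ)/def2-SVP. At M06-2X/def2-TZVP this step's barrier is 83.5 kcal/mol, at ωB97M-V/def2-TZVP 83.1 kcal/mol: a move by -0.4 kcal/mol. Of its class 162 steps are computed alike: for them that move has a median of -0.3 kcal/mol, and eight of ten lie between -1.4 kcal/mol and +1.0 kcal/mol: this step lies inside that span. In the median the class hardly moves, by -0.3 kcal/mol: what matters is the allowance; for a next step computed alike expect the barrier at ωB97M-V/def2-TZVP within 1.3 kcal/mol of its barrier at M06-2X/def2-TZVP plus the class's median: in the class itself that held for eight of ten or more of the steps. Taken as it is, this step's barrier at M06-2X/def2-TZVP misses the one at ωB97M-V/def2-TZVP by 0.4 kcal/mol; with the median added the sum reads 83.2 kcal/mol and misses by 0.1 kcal/mol: within the allowance. The 162 steps counted include this step.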